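Two partners meet in this case, and what stands on their reacting atoms can be read straight from the drawing: `CC(C)[C:1]#[N+:9][O-:3].C/[CH:8]=[CH:4]/Br>>CC(C)[C:1]1=[N:9][O:3][C@H:4](Br)[C@H:8]1C`. On the left is a nitrile oxide. Its carbon C1 carries an isopropyl group and is triple-bonded to N9, which bears a formal positive charge; N9 is singly bonded to O3, which bears a formal negative charge. The atoms C1, N9 and O3 thus make a chain of three, and its two ends, C1 and O3, are the places open to new bonds. The second partner is an alkene with one substituent at each end. C8 carries a methyl group and one hydrogen, C4 carries a bromine and one hydrogen, and as drawn the methyl group and the bromine lie on opposite sides of the C8-C4 double bond.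

The two ends of the chain can meet the two ends of the alkene in two ways. The drawn product is the one in which C1 is joined to the methyl-bearing C8 and O3 to the bromine-bearing C4. In that product a five-membered ring runs from C1 through N9, O3, C4 and C8 and back to C1. C1 keeps the isopropyl group and holds a double bond to N9, and the formal charges on N9 and O3 are gone. The bromine stays on its carbon. C4 is now surrounded by O3, bromine, C8 and hydrogen, C8 by C1, C4, the methyl group and hydrogen, and both are drawn as stereocentres.

C1-C8 and O3-C4 both form in the same step, and at the saddle point of that step the reacting atoms form a ring of five atoms. How high is the barrier to this step?

Each number in a solvent rests on single points at the gas-phase geometries, in electronic energy at B3LYP-D3(BJ)/def2-SVP, and is set against the gas phase; the barrier is counted from the complex of the two partners; up to 0.5 kcal/mol counts as about the same. The calculation assigns this step a barrier of 18.3 kcal/mol in the gas phase. In the conductor-like model acetonitrile lowers the barrier by 0.5 kcal/mol and toluene lowers it by 0.3 kcal/mol: both count as about the same as in the gas phase. In SMD acetonitrile lowers the barrier by 0.4 kcal/mol and toluene raises it by 0.3 kcal/mol: both count as about the same as in the gas phase. For toluene SMD leaves the barrier 0.6 kcal/mol above the conductor-like model's, the larger of the two gaps between the models. Charges are IAO charges. The labelled atoms are C1, N9 and O3 of the nitrile oxide and C8 and C4 of the alkene; at them C1-C8 and O3-C4 form, C1-N9 goes from a triple to a double bond, and C8-C4 drops to a single bond. At the transition state the labelled atoms bear 0.17 e less charge, signs aside, than at the reactant end of the path. Of every 100 steps computed alike whose labelled atoms bear over 0.10 e less charge, signs aside, at the transition state, acetonitrile in the conductor-like model lowers the barrier in 31, leaves it about the same in 36 and raises it in 33: this step is one of the 36 with about the same barrier; in SMD acetonitrile leaves this step's barrier about the same.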